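In `[c:7]1([NH:5][C:4]([c:1]2c(cccc2)C(F)(F)F)=[O:6])[cH:2]cc2c(CCC2)c1` (case A), the carbonyl carbon C4 carries a benzene ring through C1, with a trifluoromethyl group on the ring carbon beside C1, and the nitrogen N5 carries a benzene ring fused to a five-membered carbon ring. In `n1c2n([C@@H]3C[C@H]([C@H](O)O3)O)cnc2c(n[c:10]1[NH:9][C:8](=[O:12])C)OC` (case B), the carbonyl carbon C8 carries a methyl group, and the nitrogen N9 carries C10, a carbon of a six-membered ring fused to a five-membered ring. That fused system also holds a methoxy group and, on a ring nitrogen, a five-membered oxygen ring with a pair of hydroxyl groups.

You asked how these two bonds turn and what the turn costs. The step, each time, is a turn about the bond from carbon to nitrogen of an N-aryl amide. Look first at what the drawings share: each carbonyl carbon holds one oxygen, and each nitrogen holds one hydrogen and one aromatic carbon. Now look at what differs: C4 bears a ring where C8 bears a methyl group, and C10 sits between a pair of ring nitrogens, whereas C7 has ring carbons on either side. Energies and geometries stem from the neural network potential OrbMol v2.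

Take case A first, and follow the atoms around the bond. In the first minimum C7 of case A stands on the side of O6, and in the second minimum H5 does. At the transition state C7 and H5 of case A straddle the carbonyl plane and lean toward O6. The torsion O6-C4-N5-H5 of case A is about 180° in the first minimum, 72° at the transition state and about 10° in the second minimum, and the torsion angle O6-C4-N5-C7 of case A reads -58° in the transition state, against about 10° in the first minimum and about 175° in the second minimum. Next, read the bonds along the path. In the first minimum C4-N5 of case A is 1.36 Å, at the transition state 1.44 Å, in the second minimum 1.37 Å. C4-O6 of case A goes from 1.21 Å in the first minimum to 1.20 Å in the transition state and to 1.21 Å in the second minimum. C4-C1 of case A reads 1.50 Å in the transition structure, against 1.51 Å in the first minimum and 1.51 Å in the second minimum. Then turn to the shape around the nitrogen and to the ring it carries. The sum of the three bond angles at N5 of case A is 360° in the first minimum, about 340° in the transition structure and 358° in the second minimum. A turn about N5-C7 of case A comes with the motion. In the first minimum the twist about N5-C7 (zero when flat) of case A is about 0°, at the transition state about 35°, in the second minimum about 55°.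

Now we can put energies on that path. The measure is gas-phase electronic energy, from the starting form. The calculation assigns a barrier of 17.4 kcal/mol for case A. One starting conformer of each molecule was followed. It also gives a barrier of 15.7 kcal/mol for the way back of case A. The end of case A lies 1.7 kcal/mol above the start. The potential was trained to match ωB97M-V in def2-TZVPD.

Case B follows the same kind of path, with its methyl group and fused ring system in place of the groups we just followed. The side of O12 of case B is held by H9 in the first minimum and by C10 in the second minimum. C8-N9 of case B moves from 1.39 Å through 1.45 Å at the saddle point to 1.39 Å. The path crosses a 12.0 kcal/mol barrier for case B. The end of case B lies 3.1 kcal/mol above the start. One transition state was computed in each molecule, and others may exist.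

Now set the two climbs side by side. Case B passes over a barrier 5.4 kcal/mol lower than that of case A. Before you credit that gap to any single atom, go back to the drawings and compare the groups on each carbonyl carbon and each nitrogen. These are different molecules, so a gap in barrier need not come from the axis alone.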